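For the step `N1(CCCc2c1nc([CH:2]=[O:4])cc2)C(=O)Nc1n[nH]c(C)c1.CN1[C:7]N(C)C(C)=C1C.CO>>[nH]1c(cc(n1)NC(N1c2c(CCC1)ccc([C@@H:2]([c:7]1[n+](c(C)c(n1C)C)C)[O-:4])n2)=O)C.CO`, which bonds change, what does the transition state look like, and what is the barrier?

C2 is the carbon of the aldehyde group of the substrate. It carries one hydrogen and O4, and it is bonded to a ring carbon next to the nitrogen of a pyridine ring. C7 is the carbene carbon of the tetramethylimidazolylidene. It stands between two ring nitrogens that each bear a methyl group, and the other two ring carbons bear one methyl group each. One bond forms, C2-C7, and C2-O4 turns into a single bond. In the product O4 carries a formal negative charge and the ring holding C7 a formal positive charge. The change drawn is an addition of an N-heterocyclic carbene to an aldehyde, with methanol beside the oxygen.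

The forecaster reasoned that the four methyl groups should make the carbene a strong nucleophile. It reasoned that the electron-poor ring should make C2 more electrophilic than in an ordinary aryl aldehyde. Both features should ease the attack. The forecaster argued that charge separation in the gas phase should work against it. The forecaster thought that methanol might bind the carbene lone pair in the reactants, and that weakening this contact would add to the barrier. The forecaster pictured a transition state with C2-C7 clearly longer than a finished single bond.

The bond orders are Wiberg values, taken from GFN2-xTB. The transition state shows a C2-C7 distance of 2.19 Å in the transition structure, with a bond order of 0.31 for C2-C7. The carbonyl bond of the same structure has a bond order of 1.63 for C2-O4. On the product side the computation finds C2-C7 of length 1.54 Å at the path's product end. On the distance at the saddle point: the blind forecast of 2.05 Å for C2-C7 at the transition state came out 0.14 Å too short.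

For the energies, gas-phase electronic energy is meant, counted from the minimum at the start of the path; at the reactant end the molecules form one complex. Behind coordinates and energies stands a neural network potential, OrbMol v2. The potential was trained to match ωB97M-V with def2-TZVPD. Electronic energies were corrected by a small network taught on like steps at the potential's target DFT level. The computation yields a barrier of 2.2 kcal/mol for this addition. The blind forecast of 8.0 kcal/mol for the barrier lay 5.8 kcal/mol too high. For the step as a whole, the computation yields a -13.1 kcal/mol reaction energy, from the first minimum to the last, where the products lie together as one complex. Just one starting conformer and arrangement of the partners was followed. A hydrogen bond that is not drawn joins a hydroxyl hydrogen of the methanol to O4 at all three points.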